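`COC(=O)[c:10]1[n:4][n:2][cH:9][n:3][n:8]1.C[C:1]#[C:6]Br`

The first molecule is a six-membered ring of two carbon and four nitrogen atoms. An ester group sits on C10, and C9 carries a hydrogen. C10 stands between N4 and N8, and C9 stands between N2 and N3. In the second molecule, a triple bond joins C1 and C6. C1 carries a methyl group and C6 carries a bromine atom.

What do the drawn structures do? The reaction is `COC(=O)[c:10]1[n:4][n:2][cH:9][n:3][n:8]1.C[C:1]#[C:6]Br>>COC(=O)[C@:10]12[N:4]=[N:2][C@H:9]([N:3]=[N:8]1)[C:6](Br)=[C:1]2C`. C10-C1 forms and C9-C6 forms. N4-N2 rises to a double bond, and so does N8-N3. C1-C6, triple as drawn, is a double bond in the product. As drawn, from left to right, this step is a Diels-Alder reaction of an azine with an alkyne.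

How hard should this be, judged from the structures alone? The forecaster reasoned that the ester group would lower the empty orbitals of the ring and strengthen their interaction with the filled orbital of the alkyne. The forecaster judged the alkyne an ordinary partner with a methyl group that would donate a little and a bromine that would withdraw. The forecaster reasoned that a stiff triple bond would react more slowly than a double bond.

How much energy should the whole step release? The forecaster reasoned that two new carbon-carbon single bonds would make the trade clearly favourable. The forecaster mistakenly judged that it would still pay less than an alkene addition giving a saturated carbon bridge, when in fact an alkyne addition normally releases more energy.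

What does the calculation give for the climb? In what follows, the level is ωB97M-V/def2-TZVP//B3LYP-D3(BJ)/def2-SVP in the gas phase, the energies are given in electronic energy and a barrier is counted from the separated molecules, unless something else is named. The calculation places the saddle point at a barrier of 17.0 kcal/mol at ωB97M-V/def2-TZVP//B3LYP-D3(BJ)/def2-SVP in the gas phase, in electronic energy, above the separated molecules. The blind forecast of 22.0 kcal/mol for the barrier in electronic energy above the separated molecules at ωB97M-V/def2-TZVP//B3LYP-D3(BJ)/def2-SVP in the gas phase came out 5.0 kcal/mol too high.

What happens to that number as the kind of energy changes? The first correction leads to a barrier of 18.0 kcal/mol at ωB97M-V/def2-TZVP//B3LYP-D3(BJ)/def2-SVP in the gas phase, in electronic energy with zero-point energy, above the separated molecules. Enthalpy comes next, with a barrier of 17.3 kcal/mol at ωB97M-V/def2-TZVP//B3LYP-D3(BJ)/def2-SVP in the gas phase, in enthalpy, above the separated molecules. Free energy comes in at a barrier of 31.2 kcal/mol at ωB97M-V/def2-TZVP//B3LYP-D3(BJ)/def2-SVP in the gas phase, in free energy (harmonic, 1 atm), above the separated molecules. Treating the low modes after Grimme gives a barrier of 31.4 kcal/mol at ωB97M-V/def2-TZVP//B3LYP-D3(BJ)/def2-SVP in the gas phase, in free energy (low modes after Grimme, 1 atm), above the separated molecules.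

A free energy for dissolved molecules refers to a standard state of unit molar concentration of each species, in place of a fixed gas pressure. That state brings a barrier of 29.3 kcal/mol at ωB97M-V/def2-TZVP//B3LYP-D3(BJ)/def2-SVP in the gas phase, in free energy (harmonic, 1 M), above the separated molecules. Treating the low modes after Grimme there gives a barrier of 29.5 kcal/mol at ωB97M-V/def2-TZVP//B3LYP-D3(BJ)/def2-SVP in the gas phase, in free energy (low modes after Grimme, 1 M), above the separated molecules.

Where does the step lead? The path ends on a -34.9 kcal/mol reaction energy at B3LYP-D3(BJ)/def2-SVP in the gas phase, in electronic energy, between the minima at the two ends of the path. The step delivers a -38.0 kcal/mol reaction energy at ωB97M-V/def2-TZVP//B3LYP-D3(BJ)/def2-SVP in the gas phase, in electronic energy, between the minima at the two ends of the path. The two sides show a -45.9 kcal/mol reaction energy at ωB97M-V/def2-TZVP//B3LYP-D3(BJ)/def2-SVP in the gas phase, in electronic energy, between the separate, relaxed molecules of the two sides. The blind forecast of -28.0 kcal/mol for the reaction energy in electronic energy between the separate, relaxed molecules of the two sides at ωB97M-V/def2-TZVP//B3LYP-D3(BJ)/def2-SVP in the gas phase came out 17.9 kcal/mol too high.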